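The ring of atoms in which the bonds change lies hidden in an open chain, so I trace it through the reaction as drawn: `C[N:8]([CH2:6][CH:9]=[CH2:2])[C:3](C(F)(F)C(F)(F)F)=[CH2:1]>>C/[N:8]=[C:3](/C(F)(F)C(F)(F)F)[CH2:1][CH2:2][CH:9]=[CH2:6]`. On the left, C1 is a methylene end, double-bonded to C3. C3 carries the pentafluoroethyl group and is single-bonded to N8. N8 carries a methyl group and is single-bonded to C6, a methylene carbon attached to C9, and C9 is double-bonded to the methylene end C2. The walk therefore runs C1, C3, N8, C6, C9, C2: six atoms in a row, with a double bond at each end of the row and N8-C6 as the bond in the middle.

Now look at the right-hand side and compare the connections. C1 and C2, the two ends of the walk, are bonded to each other there, and N8 has lost its link to C6. So C1-C2 forms and N8-C6 breaks: one new bond, one bond lost. The remaining four bonds of the walk change character. C1-C3 drops to a single bond, C3-N8 rises to a double bond, C6-C9 rises to a double bond, and C9-C2 drops to a single bond. Three curved arrows do the bookkeeping for all of it.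

At the saddle point the reacting atoms form a ring of six atoms, in the shape of a boat. The pentafluoroethyl group on C3 and the methyl group on N8 stay on their atoms, outside that ring.

What comes out is again an open chain. The product is an imine, and N8 holds the methyl group as its one remaining single bond. The three-carbon unit that left N8 has turned end for end: it was tied to N8 through C6, and it is now tied to C1 through C2. From C3 the chain runs through C1, C2 and C9 to C6, which is now a methylene end.

Each number in a solvent rests on single points at the gas-phase geometries, in electronic energy at B3LYP-D3(BJ)/def2-SVP, and is set against the gas phase; the barrier is counted from the minimum at the reactant end of the path; up to 0.5 kcal/mol counts as about the same. The calculation gives this shift a barrier of 40.6 kcal/mol in the gas phase. In the conductor-like model acetonitrile lowers the barrier by 1.6 kcal/mol and toluene lowers it by 0.9 kcal/mol. In SMD acetonitrile lowers the barrier by 1.9 kcal/mol and toluene lowers it by 0.9 kcal/mol. The conductor-like model and SMD lie within 0.5 kcal/mol of each other in the barrier, for each solvent. By charge is meant the IAO charge. As drawn, the labelled atoms are the methylene carbons C1, C2 and C6, the carbon C3 that bears the pentafluoroethyl group, the carbon C9 with its one hydrogen, and the nitrogen N8; at them C1-C2 forms, N8-C6 breaks, C3-N8 rises to a double bond, C6-C9 rises to a double bond, C1-C3 drops to a single bond and C9-C2 drops to a single bond. Signs aside, the labelled atoms bear about as much charge at the transition state as at the reactant end of the path. Take 100 steps computed alike whose labelled atoms bear about as much charge, signs aside, at the transition state: acetonitrile in the conductor-like model lowers the barrier in 48 of them, leaves it about the same in 35 and raises it in 17; this step is among the 48 with the lower barrier; in SMD acetonitrile lowers this step's barrier.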